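The reaction is drawn as `C[CH2:3][N:7]1C[CH2:9]1>>C[CH-:3][N+:7]1=[CH:9]C1.[H][H]`, with an ethyl group and a three-membered ring meeting at N7 of the reactant `C[CH2:3][N:7]1C[CH2:9]1`. In this step a hydrogen-hydrogen bond forms, two carbon-hydrogen bonds break and a carbon-nitrogen single bond becomes a double bond; the steps of its class, steps that start from one molecule, taken from two public data sets and computed anew, all share this pattern of bonds between the same elements. The sorting looks at the changing bonds and at which of them share an atom, at nothing beyond in the molecule; the members hold up to 7 non-hydrogen atoms. C3 is the methylene carbon of the ethyl group: it stands between a methyl group and N7 and carries two hydrogens, one of them H3. C9 is a ring carbon, bonded to N7 and to the unlabelled methylene carbon of the ring, and it also carries two hydrogens, one of them H9. N7 links C3 and C9; it carries no hydrogen and no formal charge in the reactant. The hydrogens that react stand on different carbons: C3-H3 breaks on the ethyl group and C9-H9 breaks in the ring. H3-H9 forms and makes up dihydrogen, `[H][H]`, a molecule of its own. New in `C[CH-:3][N+:7]1=[CH:9]C1` is the double bond drawn inside the ring from N7 to C9, with a formal positive charge on N7. C3 now bears a formal negative charge, one hydrogen and the methyl group, and C9 bears one hydrogen. The two formal charges sit on neighbouring atoms, so that molecule is neutral overall. B3LYP-D3(BJ)/def2-SVP, gas phase, for energies, geometries and harmonic frequencies alike; in this class one molecule passes through the saddle point, and both barriers count from the minimum at the reactant end of the path. No vibration is ever at rest; what all of them keep at absolute zero is the zero-point energy, and its change enters the barrier. A correction of -6.4 kcal/mol leads from this step's barrier of 80.1 kcal/mol in electronic energy to 73.7 kcal/mol with zero-point energy. Four in five of 40 counted steps of the class show a correction from -6.4 kcal/mol to -5.3 kcal/mol, median -6.0 kcal/mol; this step's correction lies at the lower end of that range. A margin of 0.7 kcal/mol around the electronic barrier less 6.0 kcal/mol took in at least four in five of these steps: keep it for a further step. 80.1 kcal/mol less 6.0 kcal/mol leaves 74.1 kcal/mol; computed: 73.7 kcal/mol; the gap, 0.4 kcal/mol, lies inside the margin. On the same geometries the more reliable ωB97M-V/def2-TZVP gives this step an electronic barrier of 89.2 kcal/mol.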